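How much does it cost to shift one hydrogen atom between the two molecules drawn here? The step as drawn, with the substrate and the phthalimide oxyl on the left, is `COc1cccc(N(C)C(=O)[CH2:5]n2c(=O)oc3ccc(-c4ccccc4)cc32)c1.O=C1c2ccccc2C(=O)[N:7]1[O:6]>>COc1cccc(N(C)C(=O)[CH:5]n2c(=O)oc3ccc(-c4ccccc4)cc32)c1.O=C1c2ccccc2C(=O)[N:7]1[OH:6]`. In kind, the step is a hydrogen atom transfer to the phthalimide N-oxyl radical.

Which bonds have to change? C5-H5 breaks and H5-O6 forms. What sits around the reacting atoms? C5 is a methylene carbon held between the carbonyl carbon of an amide and the nitrogen of the fused ring system. O6 is the radical oxygen, bonded to N7, and N7 stands between the two carbonyl groups of the phthalimide ring.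

A measure is needed for comparison, and the optimised structure shows C5-H5 at 1.09 Å in the path's first minimum. Where does H5 stand between C5 and O6 at the transition state? The calculation yields H5-O6 measuring 1.24 Å and C5-H5 at 1.31 Å at the transition state. What does the new bond to oxygen look like in the product? It appears as H5-O6 at 0.98 Å in the path's last minimum.

Does the bond beside O6 respond as well? The structures draw N7-O6 as a single bond on both sides. The computed geometries give N7-O6 at 1.25 Å in the path's first minimum, N7-O6 at 1.32 Å in the transition state and N7-O6 at 1.37 Å at the end of the path.

How high is the cost, then? Energies come next, and the scale is gas-phase free energy (low modes after Grimme, 298 K, 1 atm), from the complex of the two partners. A neural network potential named OrbMol v2 produced both geometries and energies. The potential imitates ωB97M-V/def2-TZVPD. Every electronic energy carries a correction from a small network taught on like steps at the potential's target DFT level. This step faces a barrier of 18.4 kcal/mol. Where does it finish? The step closes with a 3.7 kcal/mol reaction energy from one end of the path to the other, where the products remain together as one complex. The start is one located arrangement of the partners, in one conformer, which need not be the lowest. A hydrogen bond that is not drawn joins the former H5 to a carbonyl oxygen (three bonds from C5) at the end. The thermal terms were taken from the uncorrected potential.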